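`C[NH:4][O:1][CH:3](C)C`

A methyl group and one hydrogen sit on the nitrogen N4, and two methyl groups and one hydrogen sit on the carbon C3, in the reaction `C[NH:4][O:1][CH:3](C)C>>C[N@@H+:4]([O-:1])[CH:3](C)C`. This step is classed by the bonds that change in it: a carbon-nitrogen bond forms and a carbon-oxygen bond breaks; the other members are steps that start from one molecule, taken from two public data sets and computed anew, that share this pattern. The class takes in which changing bonds share an atom and leaves out all else in a structure; in size the members go up to 10 non-hydrogen atoms. The reactant is an alkoxyamine, an open chain in which the oxygen O1 links N4 to C3. As drawn, N4 carries three single bonds and O1 two, both without formal charge. C3 is the secondary carbon of the isopropyl group and the one atom shared by the two changing bonds. Between the two structures, C3-O1 breaks and C3-N4 forms in the same step. The product is an isomer of the reactant, an amine oxide whose new bond is C3-N4. N4 now bears four single bonds and a formal positive charge, and O1 now bears one single bond and a formal negative charge. The methyl group, the hydrogen, O1 and C3 on N4 are four different groups. N4 is a stereocentre in the product, and the drawing gives it one defined configuration. Both barriers count from the minimum at the reactant end of the path, at B3LYP-D3(BJ)/def2-SVP in the gas phase, with geometries and harmonic frequencies of that level; in this class one molecule passes through the saddle point. At absolute zero the vibrations still hold energy, the zero-point energy; its change up to the saddle point corrects the electronic barrier. The electronic barrier of this step, 75.8 kcal/mol, becomes 73.8 kcal/mol with zero-point energy: the correction amounts to -2.0 kcal/mol. Four in five of 111 counted steps of the class show a correction from -2.2 kcal/mol to -1.4 kcal/mol, median -1.9 kcal/mol; this step's correction lies inside that range. A margin of 0.5 kcal/mol around the electronic barrier less 1.9 kcal/mol took in at least four in five of these steps: keep it for a further step. Checked on this step itself: 73.9 kcal/mol from the rule, 73.8 kcal/mol from the calculation, a distance of 0.1 kcal/mol, inside the margin.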